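`C[C:4](C)=[C:1]=O.O=[C:3]=[CH:7]C(F)(F)F`

Two methyl groups sit on C4 of one ketene, `C[C:4](C)=[C:1]=O`, and C4 carries no hydrogen. One hydrogen and one trifluoromethyl group sit on C7 of the other ketene, `O=[C:3]=[CH:7]C(F)(F)F`, so the three fluorine atoms stand on the carbon next to this reacting atom. C1 and C3 are the central carbons of the two molecules: each stands between a carbon-carbon double bond and a carbon-oxygen double bond, and each bears nothing beyond these two bonds. The reaction as drawn is `C[C:4](C)=[C:1]=O.O=[C:3]=[CH:7]C(F)(F)F>>C[C:4]1(C)[C:1](=O)[C@@H:7](C(F)(F)F)[C:3]1=O`. The step drawn here, read from left to right, is a [2+2] cycloaddition of two ketenes to a cyclobutane-1,3-dione.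

Four carbon atoms react, two from each molecule, and no atom leaves. The oxygen atoms stay on C1 and C3, and the carbon-oxygen double bonds are drawn on both sides of the arrow. Two bonds form, and each of them joins one molecule to the other. C4-C3 forms and joins the carbon with the two methyl groups to the central carbon of the other ketene. C1-C7 forms and joins the remaining central carbon to the carbon with the trifluoromethyl group. The pairing is crossed: each new bond runs from a central carbon to a substituted end, so C1 and C3 stay unbonded to each other, as do C4 and C7. C4-C1 drops to a single bond, and C7-C3 drops to a single bond.

The product, `C[C:4]1(C)[C:1](=O)[CH:7](C(F)(F)F)[C:3]1=O`, has a new four-membered carbon ring. C1 and C3 are now ring ketone carbons, C4 is a quaternary ring carbon with its two methyl groups, and C7 is a ring carbon with its hydrogen and trifluoromethyl group, not a stereocentre despite its mark in the reaction as drawn, since its ring arms differ only in their labels.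

Counted from the separated molecules; in this class two molecules meet at the saddle point; all at B3LYP-D3(BJ)/def2-SVP in the gas phase, the geometries and harmonic frequencies too. Zero-point energy is what a molecule's vibrations keep at absolute zero; a barrier takes in its change from starting point to saddle point. The barrier goes from 9.1 kcal/mol in electronic energy to 10.5 kcal/mol with zero-point energy: by +1.4 kcal/mol. In the 99 reactions counted for this class the median correction is +1.2 kcal/mol, four in five from +0.7 kcal/mol to +1.7 kcal/mol. A margin of 0.5 kcal/mol around the electronic barrier plus 1.2 kcal/mol took in at least four in five of these reactions: keep it for a further reaction. This reaction's own sum, 10.3 kcal/mol, misses the computed 10.5 kcal/mol by 0.2 kcal/mol: inside the margin.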